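The question: when hydrogen adds to `C=[C:1]=[CH:7]O[C:4](=[CH2:9])N` to give `C=CC1OC1(C)N`, what barrier does each level of theory assign to this step, and by how much do the levels differ?

In the reactant, C7 carries the ring-to-be oxygen and is one end of an allene unit, with C1 as its central carbon. That same oxygen links C7 to C4, which also bears the amino group and the methylene end C9. Reading across to the product, C1-Ha and C9-Hb form while Ha-Hb breaks. C4-C7 also forms and closes a three-membered ring with the oxygen. C7-C1 drops to a single bond, and so does C4-C9. Three bonds thus form and one breaks in a single step, and C9 ends as a methyl group.

The saddle point and the minima on both sides were optimised at B3LYP-D3(BJ)/def2-SVP, and at the saddle point the reacting atoms form a ring of six atoms. How high does this step lie, and what does each single point on those structures give?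

Throughout, barriers are counted from the separated molecules; unless something else is named they are given in electronic energy, in the gas phase, at B3LYP-D3(BJ)/def2-SVP. The step has a barrier of 42.8 kcal/mol in electronic energy above the separated molecules at B3LYP-D3(BJ)/def2-SVP in the gas phase.

The first single point yields a barrier of 46.7 kcal/mol in electronic energy above the separated molecules at B3LYP/def2-SVP//B3LYP-D3(BJ)/def2-SVP in the gas phase.

The second single point, with another functional and another basis set, yields a barrier of 50.3 kcal/mol in electronic energy above the separated molecules at ωB97M-V/def2-TZVP//B3LYP-D3(BJ)/def2-SVP in the gas phase.

What, then, are the shifts against the level of the optimisation? For the dispersion term, at B3LYP-D3(BJ)/def2-SVP, in electronic energy, the D3(BJ) dispersion term lowers the barrier, counted from the separated molecules, by 3.9 kcal/mol.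

For the second single point, in electronic energy in the gas phase, the change from B3LYP-D3(BJ)/def2-SVP to ωB97M-V/def2-TZVP//B3LYP-D3(BJ)/def2-SVP raises the barrier, counted from the separated molecules, by 7.5 kcal/mol.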